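Question: for the addition of `[N-]=[N+]=NCc1ccccc1` to `C=CCOC`, say which bonds change, then follow the reaction along its computed path and give its barrier.

Start with what the drawn structures show. In the azide `c1ccc(C[N:2]=[N+:8]=[N-:9])cc1` three nitrogen atoms stand in a row. N2 carries the benzyl group, the middle atom N8 is drawn with a positive formal charge, and the end atom N9 with a negative one. In the alkene `COC[CH:4]=[CH2:1]` the double bond joins C4 and C1. C4 bears one hydrogen and the methoxymethyl group, while C1 is an unsubstituted methylene end. The whole reaction is `c1ccc(C[N:2]=[N+:8]=[N-:9])cc1.COC[CH:4]=[CH2:1]>>COC[C@H:4]1[N:2](Cc2ccccc2)[N:8]=[N:9][CH2:1]1`.

The product `COC[C@H:4]1[N:2](Cc2ccccc2)[N:8]=[N:9][CH2:1]1` holds a ring of five atoms made of N2, N8, N9, C1 and C4. Two new bonds are needed to close it. N2-C4 forms between the benzyl-bearing nitrogen and the substituted carbon. N9-C1 forms between the end nitrogen and the methylene carbon. Within the alkene, C4-C1 drops to a single bond. Within the azide, N2-N8 drops to a single bond. The formal charges on N8 and N9 are gone in the product, and C4 has become a stereocentre carrying the methoxymethyl group next to the benzylated nitrogen. The reacting atoms at the transition state form a ring of five atoms.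

Three things are open. Where on the path does the transition state lie? Do the bonds change in one go or in separate phases? How high is the barrier?

Two conventions are needed to follow the path. On energies, what follows is electronic energy at B3LYP-D3(BJ)/def2-SVP in the gas phase wherever nothing else is named, with each barrier counted from the complex of the two partners. On bonding, bond orders are Wiberg bond orders in the IAO basis.

Look at the reactant end of the path and at the two gaps between azide and alkene that have to close. In the calculation, at 3% of the stretch of the path in which the bonds change the electronic energy at B3LYP-D3(BJ)/def2-SVP in the gas phase is 8.3 kcal/mol above the complex of the two partners, with N2-C4 at 2.55 Å (bond order 0.06), N9-C1 at 2.61 Å (0.06).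

Next comes the saddle point. Its place is given by the progress of the bonds: the transition state comes at 44% of the stretch of the path in which the bonds change, and judged by how far the bond changes have come, the transition state is early. The energy there amounts to a barrier of 17.1 kcal/mol in electronic energy above the complex of the two partners at B3LYP-D3(BJ)/def2-SVP in the gas phase. A single-point energy on the same geometry yields a barrier of 23.0 kcal/mol in electronic energy above the complex of the two partners at ωB97M-V/def2-TZVP//B3LYP-D3(BJ)/def2-SVP in the gas phase.

How is the bond change spread over the path? Here along the path the bonds change in one stage. For each of the two new bonds the midpoint can be located: N2-C4 reaches half of its change at 59% of the stretch of the path in which the bonds change, and N9-C1 reaches half of its change at 53% of that stretch.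

What remains is the product end, where the same two distances and the energy are the things to look at. The computed path shows that at 98% of the stretch of the path in which the bonds change the electronic energy at B3LYP-D3(BJ)/def2-SVP in the gas phase is 18.1 kcal/mol below the complex of the two partners, with N2-C4 at 1.62 Å (bond order 0.88), N9-C1 at 1.54 Å (0.96).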